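`CO[C:8]([CH:9]=[CH2:5])=[CH2:4].CC/[CH:2]=[N:7]/C`

Start with the groups on the two partners as drawn. The diene carries a methoxy group on C8, right next to the methylene end C4, while C9 bears a hydrogen and leads to the other methylene end, C5. In the imine, C2 bears an ethyl group and N7 bears a methyl group. Written out, the step is `CO[C:8]([CH:9]=[CH2:5])=[CH2:4].CC/[CH:2]=[N:7]/C>>CC[C@H:2]1[CH2:4][C:8](OC)=[CH:9][CH2:5][N:7]1C`. As drawn, from left to right, this step is a hetero-Diels-Alder reaction of a diene with a heterodienophile.

Across the arrow, C4-C2 and C5-N7 are the new bonds, and a ring of six atoms closes. C8-C9 rises to a double bond, while C4-C8, C9-C5 and C2-N7 each drop to a single bond.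

The saddle point and the minima on both sides were optimised at B3LYP-D3(BJ)/def2-SVP in the gas phase. At that saddle point the reacting atoms form a ring of six atoms, and the shape is endo, with ethyl as the reference group. Every other level here is a single point on those same structures. Anyone planning this ring closure has two questions. How high is the barrier? How far does that number differ from one level to another?

Throughout, unless something else is named, an energy here is an electronic energy at B3LYP-D3(BJ)/def2-SVP in the gas phase and a barrier is counted from the separated molecules. The reference value is a 21.6 kcal/mol barrier at B3LYP-D3(BJ)/def2-SVP in the gas phase, in electronic energy, above the separated molecules. One single point on those structures gives a 31.7 kcal/mol barrier at B3LYP/6-31G(d)//B3LYP-D3(BJ)/def2-SVP in the gas phase, in electronic energy, above the separated molecules. A second gives a 23.8 kcal/mol barrier at M06-2X/6-31G(d)//B3LYP-D3(BJ)/def2-SVP in the gas phase, in electronic energy, above the separated molecules. Another gives a 20.1 kcal/mol barrier at PBE0-D3(BJ)/def2-SVP//B3LYP-D3(BJ)/def2-SVP in the gas phase, in electronic energy, above the separated molecules. The remaining one gives a 27.3 kcal/mol barrier at ωB97X-D/6-311+G(d,p)//B3LYP-D3(BJ)/def2-SVP in the gas phase, in electronic energy, above the separated molecules.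

Where does the product ring lie against the two starting molecules? The reference value here is a -32.4 kcal/mol reaction energy at B3LYP-D3(BJ)/def2-SVP in the gas phase, in electronic energy, between the separate, relaxed molecules of the two sides. The first single point gives a -22.5 kcal/mol reaction energy at B3LYP/6-31G(d)//B3LYP-D3(BJ)/def2-SVP in the gas phase, in electronic energy, between the separate, relaxed molecules of the two sides. The second gives a -37.9 kcal/mol reaction energy at M06-2X/6-31G(d)//B3LYP-D3(BJ)/def2-SVP in the gas phase, in electronic energy, between the separate, relaxed molecules of the two sides. Another gives a -42.0 kcal/mol reaction energy at PBE0-D3(BJ)/def2-SVP//B3LYP-D3(BJ)/def2-SVP in the gas phase, in electronic energy, between the separate, relaxed molecules of the two sides. The remaining one gives a -34.2 kcal/mol reaction energy at ωB97X-D/6-311+G(d,p)//B3LYP-D3(BJ)/def2-SVP in the gas phase, in electronic energy, between the separate, relaxed molecules of the two sides.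

Now back to the barrier, and to the gap between each level and the level of the geometry. Taking the levels in the same sequence, with B3LYP-D3(BJ)/def2-SVP as the reference, B3LYP/6-31G(d)//B3LYP-D3(BJ)/def2-SVP gives a barrier, counted from the separated molecules, that is 10.1 kcal/mol higher, in electronic energy in the gas phase. Next in line, with B3LYP-D3(BJ)/def2-SVP as the reference, M06-2X/6-31G(d)//B3LYP-D3(BJ)/def2-SVP gives a barrier, counted from the separated molecules, that is 2.2 kcal/mol higher, in electronic energy in the gas phase. Then, with B3LYP-D3(BJ)/def2-SVP as the reference, PBE0-D3(BJ)/def2-SVP//B3LYP-D3(BJ)/def2-SVP gives a barrier, counted from the separated molecules, that is 1.5 kcal/mol lower, in electronic energy in the gas phase. Lastly, with B3LYP-D3(BJ)/def2-SVP as the reference, ωB97X-D/6-311+G(d,p)//B3LYP-D3(BJ)/def2-SVP gives a barrier, counted from the separated molecules, that is 5.7 kcal/mol higher, in electronic energy in the gas phase.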